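`C=[C:1]1NC(=O)[CH:2]1/[N:7]=[N:6]/C`

Student: In this ring expansion, what happens to the bonds along the way, and how high is the climb?

Let us begin with the bonds. One bond has to be made, N6-C1, and one has to be broken, C1-C2. The reactant is `C=[C:1]1NC(=O)[CH:2]1/[N:7]=[N:6]/C`, a ring of four atoms in which C1 carries the exocyclic methylene group and C2 carries the azo group through N7. N6 is the outer nitrogen of that azo group and bears the methyl group. The product is `C=[C:1]1NC(=O)[CH:2]=[N:7][N:6]1C`, a ring of six atoms. Reading the two drawings side by side, C1 lets go of C2 and is taken up by N6, so N7 and N6 are inserted into the ring. In the same step C2-N7 rises to a double bond and N6-N7 drops to a single bond. The four reacting atoms, C1, C2, N7 and N6, form a ring of four atoms at the transition state.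

That leaves several things open. Where on the path does the transition state lie? Do the bond that breaks and the bond that forms change at one time, or one after the other? And how high is the barrier?

Two conventions are needed for the walk along the path. On energies: what follows is electronic energy at B3LYP-D3(BJ)/def2-SVP in the gas phase wherever nothing else is named, with each barrier counted from the minimum at the reactant end of the path. On bonds: by bond order is meant the Wiberg bond order in the IAO basis.

Start on the reactant side of the summit and look at how long the ring bond of C1 has become, and at how close N6 stands to C1. The calculation finds that at 23% of the stretch of the path in which the bonds change the electronic energy at B3LYP-D3(BJ)/def2-SVP in the gas phase is 45.9 kcal/mol above the minimum at the reactant end of the path, with N6-C1 at 2.17 Å (bond order 0.19), C1-C2 at 1.95 Å (0.70).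

Now to the summit itself. As for its place, the transition state comes at 36% of the stretch of the path in which the bonds change. The geometry there is worth a look, with both distances side by side: at 36% of the stretch of the path in which the bonds change the electronic energy at B3LYP-D3(BJ)/def2-SVP in the gas phase is 50.5 kcal/mol above the minimum at the reactant end of the path, with N6-C1 at 2.10 Å (bond order 0.33), C1-C2 at 2.09 Å (0.48). Which of the two bonds has come further there? In the computed structure, at the transition state, C1-C2 is further along than N6-C1.

Next, go on to the product side and look at the same two contacts again, asking what is left between C1 and C2 and what N6 has built up to C1. Here at 77% of the stretch of the path in which the bonds change the electronic energy at B3LYP-D3(BJ)/def2-SVP in the gas phase is 15.0 kcal/mol above the minimum at the reactant end of the path, with N6-C1 at 1.76 Å (bond order 0.79), C1-C2 at 2.45 Å (0.03).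

You also asked about the sequence. The whole course can be put in a single statement: along the path C1-C2 changes before N6-C1.

That leaves the height of the climb. On the path we have just walked, the summit corresponds to a barrier in electronic energy above the minimum at the reactant end of the path at B3LYP-D3(BJ)/def2-SVP in the gas phase that comes to 50.5 kcal/mol. A single-point energy on the same geometries yields a barrier in electronic energy above the minimum at the reactant end of the path at ωB97M-V/def2-TZVP//B3LYP-D3(BJ)/def2-SVP in the gas phase that comes to 56.7 kcal/mol.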